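`CO[B:3](OC)[CH2:7]/[CH:9]=[CH:6]/Cl.FC[CH:4]=[O:8]`

The ring of atoms in which the bonds change runs, at the saddle point, through B3, O8, C4, C6, C9 and C7: six atoms in a boat. It joins the boron compound `CO[B:3]([CH2:7]/[CH:9]=[CH:6]/Cl)OC` to the aldehyde `[O:8]=[CH:4]CF`, and the step ends in `[CH2:7]=[CH:9][C@H:6](Cl)[C@@H:4](CF)[O:8][B:3](OC)OC`. In the drawn structures, C6-C4 forms and B3-O8 forms, while C7-B3 breaks. C9-C7 rises to a double bond, C6-C9 drops to a single bond, and O8-C4 drops to a single bond. The chlorine stays on C6, the fluorine stays on the carbon next to C4, and both methoxy groups stay on boron.

The saddle point and the minima on both sides were optimised at B3LYP-D3(BJ)/def2-SVP in the gas phase; every other level named below is a single point on those structures. How high does the saddle point stand above the separated molecules at each level? How far does each level shift that figure from the value at the geometry's own level? And what reaction energy does each level give for the step? The discussion concerns this one saddle point and these levels alone.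

To fix the terms, what follows is electronic energy at B3LYP-D3(BJ)/def2-SVP in the gas phase wherever nothing else is named, with each barrier counted from the separated molecules. The dispersion term can be separated out of the geometry's own level. At B3LYP-D3(BJ)/def2-SVP, in electronic energy, the D3(BJ) dispersion term lowers the barrier, counted from the separated molecules, by 9.2 kcal/mol. What does the step to B3LYP-D3(BJ)/def2-TZVP do to the barrier? In the calculation, set against B3LYP-D3(BJ)/def2-SVP, B3LYP-D3(BJ)/def2-TZVP//B3LYP-D3(BJ)/def2-SVP raises the barrier, counted from the separated molecules, by 8.0 kcal/mol, both in electronic energy in the gas phase. What does a change of both functional and basis set do to the barrier? Here, set against B3LYP-D3(BJ)/def2-SVP, M06-2X/6-31G(d)//B3LYP-D3(BJ)/def2-SVP moves the barrier, counted from the separated molecules, by 0.6 kcal/mol, which counts as about the same, both in electronic energy in the gas phase. And what does a second change of both do? On the same structures, set against B3LYP-D3(BJ)/def2-SVP, ωB97X-D/def2-TZVP//B3LYP-D3(BJ)/def2-SVP raises the barrier, counted from the separated molecules, by 11.4 kcal/mol, both in electronic energy in the gas phase.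

The barriers themselves come next, in the same order of levels. With the saddle point and the minima on both sides kept as optimised at B3LYP-D3(BJ)/def2-SVP, the barrier in electronic energy above the separated molecules in the gas phase comes to 5.3 kcal/mol at B3LYP-D3(BJ)/def2-SVP, 14.6 kcal/mol at B3LYP/def2-SVP, 13.3 kcal/mol at B3LYP-D3(BJ)/def2-TZVP, 6.0 kcal/mol at M06-2X/6-31G(d) and 16.8 kcal/mol at ωB97X-D/def2-TZVP.

The other end of the step is `C=C[C@H](Cl)[C@@H](CF)OB(OC)OC`. How far does it lie from the two reactants at each level? The calculation arrives at a reaction energy in electronic energy between the separate, relaxed molecules of the two sides at B3LYP-D3(BJ)/def2-SVP in the gas phase that comes to -49.5 kcal/mol. Beside it stands a reaction energy in electronic energy between the separate, relaxed molecules of the two sides at B3LYP/def2-SVP//B3LYP-D3(BJ)/def2-SVP in the gas phase that comes to -43.7 kcal/mol. For the next two levels, in the same order, there are a reaction energy in electronic energy between the separate, relaxed molecules of the two sides at B3LYP-D3(BJ)/def2-TZVP//B3LYP-D3(BJ)/def2-SVP in the gas phase that comes to -41.8 kcal/mol and a reaction energy in electronic energy between the separate, relaxed molecules of the two sides at M06-2X/6-31G(d)//B3LYP-D3(BJ)/def2-SVP in the gas phase that comes to -51.9 kcal/mol. Closing the series stands a reaction energy in electronic energy between the separate, relaxed molecules of the two sides at ωB97X-D/def2-TZVP//B3LYP-D3(BJ)/def2-SVP in the gas phase that comes to -41.6 kcal/mol.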